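What does `C[C:7](=[O:2])[C:4](c1ccccn1)=[C:9]=[O:1].FC(F)(F)[CH:5]=[O:3]>>C[C:7]1=[C:4](c2ccccn2)[C:9](=[O:1])[O:3][C@H:5](C(F)(F)F)[O:2]1` do to its bonds, atom by atom? As drawn, from left to right, this step is a [4+2] cycloaddition of an alpha-oxoketene with a carbonyl compound to a 1,3-dioxin-4-one. Two bonds have to be made, O2-C5 and C9-O3, and no atom leaves its partner altogether: what has to be broken is one of the two bonds in each of three drawn double bonds. C5-O3 drops to a single bond. O2-C7 drops to a single bond. C4-C9 drops to a single bond. C7-C4 rises to a double bond. One reactant is a ketene: its C9 is doubly bound to C4 and to O1, and C4 carries two substituents. One of these is a pyridine ring, attached through the ring carbon next to the nitrogen; the other is an acetyl group, whose carbonyl carbon C7 carries a methyl group and O2. The other reactant is trifluoroacetaldehyde: C5 carries a hydrogen and a trifluoromethyl group and is doubly bound to O3. In the product, O2 links C7 to C5, and O3 links C5 to C9. The new ring has six atoms, two of them oxygen atoms from the two reactants' carbonyl groups. The double bond C7-C4 stands inside this ring, with the methyl group on C7 and the pyridine ring on C4. C9, bound to O1 and O3, is the carbonyl carbon of a cyclic ester group. C5 is an acetal-type carbon with four different substituents, and the drawn product has one defined configuration at this stereocentre. Electronic energies in the gas phase are used throughout; each reaction energy is taken between the separate, relaxed molecules of the two sides; the geometries come from B3LYP-D3(BJ)/def2-SVP and stay the same at both levels. From B3LYP/def2-SVP to B3LYP-D3(BJ)/def2-SVP this step's reaction energy goes from -28.6 kcal/mol to -34.2 kcal/mol: a shift of -5.6 kcal/mol. Over 473 counted steps of this class, the shift has its median at -6.1 kcal/mol; -7.6 kcal/mol to -4.3 kcal/mol holds eight of ten; among those counted, this step lies inside that span. Given a further step of the class, the class's rule gives its reaction energy at B3LYP-D3(BJ)/def2-SVP as the one at B3LYP/def2-SVP less 6.1 kcal/mol, give or take 1.8 kcal/mol, as far as that span reaches from the median; it is the shift's spread that the margin measures: how near either level comes to the true value is another matter. Worked on this step, -28.6 kcal/mol less 6.1 kcal/mol makes -34.7 kcal/mol, against -34.2 kcal/mol at B3LYP-D3(BJ)/def2-SVP, a gap of 0.5 kcal/mol, inside the margin.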